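`C=[C:5]=[CH:7][C-:2]=[NH2+:8].[CH4:3]`

Three bonds carry the drawn change: C3-C2 forms, C5-H3 forms, and C3-H3 breaks. That is all the bookkeeping needs, but it is worth checking against the structures. The labelled reaction is `C=[C:5]=[CH:7][C-:2]=[NH2+:8].[CH4:3]>>C=[CH:5]/[CH:7]=[C:2](/[NH2:8])[CH3:3]`. The first partner, `C=[C:5]=[CH:7][C-:2]=[NH2+:8]`, has a formally negative C2 next to a formally positive N8, and C2 is joined through C7 to C5, which carries two double bonds as drawn. The second partner is methane, `[CH4:3]`. In the product `C=[CH:5]/[CH:7]=[C:2](/[NH2:8])[CH3:3]` the methyl carbon C3 sits on C2 and the former H3 sits on C5. One molecule of methane is thus split across the two ends of the C2, C7, C5 chain.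

Which atoms have to meet for that? C3, H3, C5, C7 and C2 close a ring of five at the transition state, while N8 stays outside that ring.

What remains open cannot be read from a drawing. Where along the path does the transition state lie? How far has each of the three bonds come there? Is there one stage or are there several? How high is the barrier?

Two conventions must be fixed so that the numbers mean something. On the bonds, by bond order is meant the Wiberg bond order in the IAO basis, by charge the IAO charge. On the energies, what follows is electronic energy at B3LYP-D3(BJ)/def2-SVP in the gas phase wherever nothing else is named, with each barrier counted from the complex of the two partners.

The place to look is the top of the path, and there the thing to inspect is H3 between its two carbons, alongside the gap between C3 and C2. The calculation finds that at 38% of the stretch of the path in which the bonds change the electronic energy at B3LYP-D3(BJ)/def2-SVP in the gas phase is 42.2 kcal/mol above the complex of the two partners, with C3-C2 at 2.40 Å (bond order 0.29), C5-H3 at 1.37 Å (0.43), C3-H3 at 1.35 Å (0.50). Is this really the saddle point? Yes: the transition state comes at 38% of the stretch of the path in which the bonds change. As for its character, judged by how far the bond changes have come, the transition state is central.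

How do the bonds compare at that point? For the two bonds to H3, at the transition state, C3-H3 and C5-H3 are about equally far along. For the two new bonds, at the transition state, C5-H3 is further along than C3-C2.

Is there a resting place anywhere on the way? In the computed profile the path has a single stage.

Now the height. The path's own top amounts to a 42.2 kcal/mol barrier in electronic energy above the complex of the two partners at B3LYP-D3(BJ)/def2-SVP in the gas phase. A sceptic asks whether a second treatment of the same geometry gives the same figure; it yields a 51.8 kcal/mol barrier in electronic energy above the complex of the two partners at ωB97M-V/def2-TZVP//B3LYP-D3(BJ)/def2-SVP in the gas phase.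

What is left to check is the product end of the stretch, where the question is how close C3 stands to C2 and where H3 has ended up. Near that end, at 97% of the stretch of the path in which the bonds change the electronic energy at B3LYP-D3(BJ)/def2-SVP in the gas phase is 11.2 kcal/mol below the complex of the two partners, with C3-C2 at 1.99 Å (bond order 0.88), C5-H3 at 1.09 Å (0.92), C3-H3 at 2.18 Å (0.01).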